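`C[C:1]1=[CH:11][CH2:6][C:2](Cc2ccccc2)=[CH:5][CH2:7]1`

The six-membered ring carries a methyl group on C1 and a benzyl group on C2. C1 is bonded to C7, which bears H7, and C2 is bonded to C6, which bears H6. The groups thus stand next to the two saturated ring carbons, and neither stands on a carbon that gives up hydrogen. C6 and C7 lie across the ring from each other, and the double bonds of the diene are drawn as C11-C1 and C5-C2. The reaction as drawn is `C[C:1]1=[CH:11][CH2:6][C:2](Cc2ccccc2)=[CH:5][CH2:7]1>>C[c:1]1[cH:11][cH:6][c:2](Cc2ccccc2)[cH:5][cH:7]1.[H][H]`. As drawn, from left to right, this step is a loss of dihydrogen from a cyclohexa-1,4-diene to an arene. The bonds H6-C6 and C7-H7 break, and the new bond H6-H7 forms. In the drawn product, one hydrogen remains on each of C6 and C7.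

The forecaster reasoned that the two hydrogens would have to leave together in one motion, with no intermediate possible. The path should then run in one stage. The forecaster argued that two carbon-hydrogen bonds, mistakenly taken as strong though they are doubly allylic and so weaker than most, would have to be largely broken before the new bond and the new ring paid back the cost. The forecaster thought that the methyl and benzyl groups would do little to the barrier. The forecaster inferred a value for the barrier from that cost. The transition state should already hold much of the new delocalization of the ring, and it would then lie central on the path. The forecaster expected bond breaking to lead bond making, with H6-C6 changing earlier than H6-H7.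

For the energies along the path, barriers are counted from the minimum at the reactant end of the path; unless something else is named they are given in electronic energy, in the gas phase, at B3LYP-D3(BJ)/def2-SVP. Charges are IAO charges and bond orders are Wiberg bond orders in the IAO basis.

Attention goes to the bonds around H6 and H7, where at 1% of the stretch of the path in which the bonds change the electronic energy at B3LYP-D3(BJ)/def2-SVP in the gas phase is 21.6 kcal/mol above the minimum at the reactant end of the path, with H6-H7 at 1.63 Å (bond order 0.04), H6-C6 at 1.15 Å (0.87), C7-H7 at 1.15 Å (0.87). Where does the transition state lie? The transition state lies at 35% of the stretch of the path in which the bonds change. The blind forecast that the transition state would be central holds: judged by how far the bond changes have come, the transition state is central. The calculation finds a 47.2 kcal/mol barrier in electronic energy above the minimum at the reactant end of the path at B3LYP-D3(BJ)/def2-SVP in the gas phase. Beside it stands a 51.0 kcal/mol barrier in electronic energy above the minimum at the reactant end of the path at ωB97M-V/def2-TZVP//B3LYP-D3(BJ)/def2-SVP in the gas phase. On the height of the climb, the blind forecast of 43.0 kcal/mol for the barrier in electronic energy above the minimum at the reactant end of the path at B3LYP-D3(BJ)/def2-SVP in the gas phase lies 4.2 kcal/mol under the calculated value.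

Do H6-C6 and C7-H7 change together or one after the other? Along the path C7-H7 and H6-C6 change together. Turning to H6-C6 and H6-H7, the blind forecast that H6-C6 would change before H6-H7 along the path has the numbers leaning for it: the bond orders put H6-C6 slightly ahead, though not by enough on every measure for a firm call. The forecast that the path would run in one stage holds: the path runs in one stage.

Back at H6-H7, at 50% of the stretch of the path in which the bonds change the electronic energy at B3LYP-D3(BJ)/def2-SVP in the gas phase is 44.0 kcal/mol above the minimum at the reactant end of the path, with H6-H7 at 0.89 Å (bond order 0.66), H6-C6 at 1.66 Å (0.26), C7-H7 at 1.67 Å (0.26). The point at 50% of that stretch is not the path's end: its energy stands 44.3 kcal/mol above the minimum at the product end of the path. The step has a reaction energy in electronic energy between the minima at the two ends of the path at B3LYP-D3(BJ)/def2-SVP in the gas phase that comes to -0.3 kcal/mol.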